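`C[S@:5](=O)[O:8][CH2:4][C:1]#[C:7]c1ccoc1`

One bond has to be made, C7-S5, and one has to be broken, C4-O8, and they belong to this reaction: `C[S@:5](=O)[O:8][CH2:4][C:1]#[C:7]c1ccoc1>>C[S@:5](=O)(=[O:8])[C:7](c1ccoc1)=[C:1]=[CH2:4]`. The step drawn here, read from left to right, is a [2,3] rearrangement of a propargyl sulfinate to an allenyl sulfone. What do you have on the left? You have a sulfinate ester: sulfur S5 carries a methyl group, one doubly bonded oxygen that bears no label, and O8, which is singly bonded to S5 and links it to the methylene carbon C4. From C4 you reach the alkyne: C4 is bonded to C1, and C1 is triply bonded to C7. What sits on C7? A furan ring, joined through a ring carbon that is not next to the ring oxygen. Read along the chain S5, O8, C4, C1, C7: the new bond joins its two ends. And on the right? You have an allene, with C4 as its methylene end, C1 in the middle and C7 at the other end. C7 carries the furan ring and sulfur S5. S5 is now a sulfone sulfur, with its methyl group and two doubly bonded oxygens, and O8 is one of those two. Which other bonds differ as drawn? C7-C1 is triple on the left and double on the right, C1-C4 rises to a double bond, and O8-S5 rises to a double bond.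

Each reaction energy is taken between the reactant and the product, each at its lowest located minimum; both levels are run on one set of geometries, from B3LYP-D3(BJ)/def2-SVP; electronic energies in the gas phase are used throughout. From B3LYP-D3(BJ)/def2-SVP to B3LYP-D3(BJ)/def2-TZVP this step's reaction energy goes from 0.9 kcal/mol to -12.8 kcal/mol; that is a shift of -13.7 kcal/mol; the two levels give the reaction energy opposite signs. Among the 78 steps counted for this class, shifts run from -15.3 kcal/mol to -13.1 kcal/mol in eight cases of ten, with a median of -14.3 kcal/mol; among those counted, this step lies inside that span. Given a further step of the class, the estimate of the reaction energy at B3LYP-D3(BJ)/def2-TZVP is the value at B3LYP-D3(BJ)/def2-SVP less 14.3 kcal/mol, usually to within 1.2 kcal/mol, that span's farthest reach from its median; it is the shift's spread that the margin measures: how near either level comes to the true value is another matter. For this step the rule yields 0.9 kcal/mol less 14.3 kcal/mol, that is -13.4 kcal/mol; at B3LYP-D3(BJ)/def2-TZVP the calculation gives -12.8 kcal/mol, a gap of 0.6 kcal/mol, inside the margin.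

How often such an estimate holds was counted on some computed cases of the class; for further cases it may hold less often.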